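`N#CC[C:2]#[N+:3][S-:6].C/[N:4]=[CH:7]/CC(F)F>>C[N:4]1[C:2](CC#N)=[N:3][S:6][C@H:7]1CC(F)F`

`C[C:2]#[N+:3][S-:6].C/[N:4]=[CH:7]/CC(F)F>>C[C:2]1=[N:3][S:6][C@@H:7](CC(F)F)[N:4]1C`

One class holds both reactions shown: taken from left to right as drawn, either one is a 1,3-dipolar cycloaddition of a nitrile sulfide to an imine.

The single change between the two structures is the group on C2: a cyanomethyl group in the cyanomethyl member, a methyl group in the methyl member. On the left-hand side of each reaction stand two separate molecules. One is the nitrile sulfide, a chain of C2, N3 and S6, with a triple bond between C2 and N3, a formal plus charge on N3 and a formal minus charge on S6. The other is the imine, with a double bond between N4 and C7, a methyl group on N4 and a difluoroethyl group on C7. On the right-hand side stands one neutral molecule, built on a five-membered ring of C2, N3, S6, C7 and N4. Two bonds are new there: C2-N4 forms and S6-C7 forms. No bond breaks. C2-N3 is a double bond on the right-hand side, and N4-C7 drops to a single bond. The varied group sits on C2 on both sides, directly on an atom whose bonds change: on the left-hand side at the carbon end of the nitrile sulfide, on the right-hand side on the ring carbon that carries the double bond to N3.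

The four reaction energies are electronic energies, computed for the gas phase; right-hand side less left-hand side, taken between the separate, relaxed molecules of the two sides: that is either member's reaction energy; a difference of 1.0 kcal/mol or less is too close to call; above that, the lower reaction energy is the more negative or less positive one; the same structures, those optimised at B3LYP-D3(BJ)/def2-SVP, are used at both levels.

At M06-2X/def2-TZVP the cyanomethyl member shows a reaction energy of -51.2 kcal/mol, the methyl member one of -43.7 kcal/mol; the two differ by 7.5 kcal/mol, with the cyanomethyl member the lower.

Taken at ωB97M-V/def2-TZVP, the reaction energy is -55.9 kcal/mol in the cyanomethyl member's case and -48.2 kcal/mol in the methyl member's, so that the cyanomethyl member lies 7.7 kcal/mol lower.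

Subtracting the cyanomethyl member's reaction energy from the methyl member's gives the energy of a formal exchange: the methyl member's reaction forwards, the cyanomethyl member's backwards.

As the level changes, the cyanomethyl member's reaction energy shifts by -4.7 kcal/mol, the methyl member's by -4.5 kcal/mol; the difference between the two changes by 0.2 kcal/mol, from +7.5 kcal/mol to +7.7 kcal/mol.

For this class the count runs over 71 pairs, which draw on 58 reactions: by size, reaction energies shift by 4.5 kcal/mol in the median and differences change by 0.5 kcal/mol; eight in ten differences change by no more than 0.8 kcal/mol; of 56 pairs with a lower member at M06-2X/def2-TZVP, that member is still the lower at ωB97M-V/def2-TZVP in 55, the other one in none, and the call is too close in 1; this pair was itself counted for the class.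

For a pair of the class that was not counted, take the difference at ωB97M-V/def2-TZVP to be its value at M06-2X/def2-TZVP: within 0.8 kcal/mol of that value eight times out of ten; in 55 of the 56 ranked pairs the lower member stays the same; single reaction energies are shifted at least twice as much, 4.5 kcal/mol against 0.5 kcal/mol in the median; the accuracy of either level is not what these counts test.

This pair's own difference changes by 0.2 kcal/mol between the two settings, within the rule's 0.8 kcal/mol; the ranking is the same both times: the cyanomethyl member lies lower at M06-2X/def2-TZVP and at ωB97M-V/def2-TZVP.

How often such an estimate holds was counted on some computed cases of the class; for further cases it may hold less often.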